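`C1CC12[CH:9]=[CH:2][CH:5]=[CH:8]2.CN(C)C(=O)[C:4]#[CH:1]`

Start with the drawing. On one side, C9 and C8 are the two end carbons of the run C9, C2, C5, C8 in a five-membered ring. Both are bonded to the ring's one saturated carbon, and that carbon is also a corner of a cyclopropane. On the other side, C4 carries the dimethylamide group through its carbonyl carbon, and C1 carries a hydrogen. The step in one line: `C1CC12[CH:9]=[CH:2][CH:5]=[CH:8]2.CN(C)C(=O)[C:4]#[CH:1]>>CN(C)C(=O)[C:4]1=[CH:1][C@@H:9]2C3(CC3)[C@H:8]1[CH:5]=[CH:2]2`. C9-C1 and C8-C4 form. C9-C2 and C5-C8 drop to single bonds, C1-C4 drops from a triple to a double bond, and C2-C5 rises to a double bond. The saturated carbon stays out of these changes and stands in the product as the one-carbon bridge, still in its cyclopropane. At the transition state the reacting atoms form a ring of six atoms.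

The step drawn here, read from left to right, is a Diels-Alder reaction with an alkyne as the dienophile.

Turning an acyl group about its bond to the alkyne carbon can give more than one saddle point, and only one of them is given here, so its barrier is not shown to be the lowest; a check of eight reactions of amide, aldehyde, trifluoromethyl ketone and diester alkynes (b3lyp-d3bj with def2-svp, up to five starts each) found two to four, the two lowest about the same in height on six, close on two.

What should the barrier be from the structures alone? The forecaster reasoned that a diene locked in its ring keeps its ends close, so the cost of distortion should be small. It thought the amide should lower the alkyne's empty orbital, though less strongly than an ester or a ketone would. It expected the cyclopropane to raise the diene's occupied orbital slightly. With one activating group, the barrier should lie below that of an unactivated alkyne and above that of a doubly activated one. For the reaction energy, the forecaster reasoned that pi bonds would be traded for two new sigma bonds. It expected an alkyne addition to release more than an alkene addition would. It judged that the cyclopropane at the bridge should tolerate the pinched angle there.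

Here the level is ωB97M-V/def2-TZVP//B3LYP-D3(BJ)/def2-SVP in the gas phase, energies are told in electronic energy and a barrier is measured from the separated molecules, save where something else is named. The calculation arrives at a barrier that comes to 17.7 kcal/mol above the separated molecules, in electronic energy at ωB97M-V/def2-TZVP//B3LYP-D3(BJ)/def2-SVP in the gas phase. The blind forecast of 18.0 kcal/mol for the barrier in electronic energy above the separated molecules at ωB97M-V/def2-TZVP//B3LYP-D3(BJ)/def2-SVP in the gas phase was 0.3 kcal/mol too high, which counts as a hit.

Now the same saddle point in other kinds of energy, one at a time. Zero-point energy goes in first, giving a barrier that comes to 18.4 kcal/mol above the separated molecules, in electronic energy with zero-point energy at ωB97M-V/def2-TZVP//B3LYP-D3(BJ)/def2-SVP in the gas phase. The enthalpy of activation is the heat content of the saddle point minus that of the separated molecules: electronic energy plus zero-point and thermal motion, plus the pressure-volume term. In enthalpy the step shows a barrier that comes to 18.0 kcal/mol above the separated molecules, in enthalpy at ωB97M-V/def2-TZVP//B3LYP-D3(BJ)/def2-SVP in the gas phase. Free energy is the next kind, and here the saddle point stands at a barrier that comes to 30.6 kcal/mol above the separated molecules, in free energy (harmonic, 1 atm) at ωB97M-V/def2-TZVP//B3LYP-D3(BJ)/def2-SVP in the gas phase. At B3LYP-D3(BJ)/def2-SVP in the gas phase, free energy (harmonic, 1 atm) in place of electronic energy raises the barrier, counted from the separated molecules, by 12.9 kcal/mol. Grimme's treatment of the low modes gives a barrier that comes to 31.6 kcal/mol above the separated molecules, in free energy (low modes after Grimme, 1 atm) at ωB97M-V/def2-TZVP//B3LYP-D3(BJ)/def2-SVP in the gas phase. Changing the standard state of the harmonic free energy gives a barrier that comes to 28.7 kcal/mol above the separated molecules, in free energy (harmonic, 1 M) at ωB97M-V/def2-TZVP//B3LYP-D3(BJ)/def2-SVP in the gas phase. The low-mode version on that standard state gives a barrier that comes to 29.7 kcal/mol above the separated molecules, in free energy (low modes after Grimme, 1 M) at ωB97M-V/def2-TZVP//B3LYP-D3(BJ)/def2-SVP in the gas phase.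

Then the other axis: same geometries, other functionals and basis sets. With the saddle point and the minima on both sides kept as optimised at B3LYP-D3(BJ)/def2-SVP, the barrier in electronic energy above the separated molecules in the gas phase comes to 11.9 kcal/mol at B3LYP-D3(BJ)/def2-SVP, 21.0 kcal/mol at B3LYP/6-31G(d), 15.2 kcal/mol at M06-2X/6-31G(d) and 17.7 kcal/mol at ωB97M-V/def2-TZVP. Two gaps to the geometry's own level go in these notes as well. Going from B3LYP-D3(BJ)/def2-SVP to B3LYP/6-31G(d)//B3LYP-D3(BJ)/def2-SVP, in electronic energy in the gas phase, raises the barrier, counted from the separated molecules, by 9.1 kcal/mol. Going from B3LYP-D3(BJ)/def2-SVP to M06-2X/6-31G(d)//B3LYP-D3(BJ)/def2-SVP, in electronic energy in the gas phase, raises the barrier, counted from the separated molecules, by 3.3 kcal/mol.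

Last, where the step leads. The path ends with a reaction energy of -26.8 kcal/mol between the minima at the two ends of the path, in electronic energy at ωB97M-V/def2-TZVP//B3LYP-D3(BJ)/def2-SVP in the gas phase. The same ends carry a reaction energy of -24.5 kcal/mol between the minima at the two ends of the path, in electronic energy at B3LYP-D3(BJ)/def2-SVP in the gas phase. The separated molecules give a reaction energy of -34.0 kcal/mol between the separate, relaxed molecules of the two sides, in electronic energy at ωB97M-V/def2-TZVP//B3LYP-D3(BJ)/def2-SVP in the gas phase. The blind forecast of -44.0 kcal/mol for the reaction energy in electronic energy between the separate, relaxed molecules of the two sides at ωB97M-V/def2-TZVP//B3LYP-D3(BJ)/def2-SVP in the gas phase was 10.0 kcal/mol too low.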